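What has to change in `C[N:6]1[C:7](=O)[CH2:3][C@H:9]1CC#N>>C[N:6]=[C:7]=O.N#CC[CH:9]=[CH2:3]`, and how high is the barrier for it?

Two bonds have to break, C3-C7 and C9-N6, while C3-C9 and N6-C7 each rise to a double bond. As drawn, from left to right, this step is a [2+2] cycloreversion of a beta-lactam to an alkene and an isocyanate.

The reactant is a four-membered lactam ring of N6, C7, C3 and C9. N6 carries a methyl group, C7 the carbonyl oxygen, and C3 two hydrogens. C9 is a stereocentre with one hydrogen and a cyanomethyl group. Two open-chain molecules result. Methyl isocyanate has C7 doubly bonded to both N6 and the oxygen; in the other product, an alkene, C9 bears the cyanomethyl group and one hydrogen, and C3 is a terminal methylene.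

Gas phase, electronic energies, barriers from the reactant at its lowest located minimum; the geometries come from B3LYP-D3(BJ)/def2-SVP. At B3LYP-D3(BJ)/def2-SVP this step's barrier is 57.1 kcal/mol, at B3LYP-D3(BJ)/def2-TZVP 52.5 kcal/mol: a move by -4.6 kcal/mol. Of its class 43 steps are computed alike: for them that move has a median of -4.8 kcal/mol, and eight of ten lie between -5.3 kcal/mol and -4.2 kcal/mol: this step lies inside that span. What to allow for on a next step of this class computed alike: 0.6 kcal/mol around the barrier at B3LYP-D3(BJ)/def2-SVP with the class's median added, as in eight of ten or more of these steps. Left as it stands, this step's 57.1 kcal/mol at B3LYP-D3(BJ)/def2-SVP lies 4.6 kcal/mol from its barrier at B3LYP-D3(BJ)/def2-TZVP; adding the median gives 52.3 kcal/mol and leaves 0.2 kcal/mol: within the allowance. The 43 steps counted include this step.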